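`C[C:8](=[O:4])[C@H:6](C1OCCO1)[SiH:9](C)C>>C/[C:8]([O:4][SiH:9](C)C)=[CH:6]\C1OCCO1`

`C[C:8](=[O:4])[C@H:6](c1ccccn1)[SiH:9](C)C>>C/[C:8]([O:4][SiH:9](C)C)=[CH:6]\c1ccccn1`

As drawn, from left to right, either reaction is a 1,3-shift of a silyl group from carbon to oxygen.

Both reactions start from a ketone with the same reacting core. The carbonyl carbon C8 bears a methyl group and a double bond to O4, and its neighbour C6 bears a hydrogen atom and a dimethylsilyl group, whose silicon atom is Si9. In both reactions the new bond Si9-O4 forms and Si9-C6 breaks, while C6-C8 rises to a double bond and C8-O4 drops to a single bond. The two members differ in one group, the remaining substituent on C6, which places it directly on an atom that loses a bond. In the 1,3-dioxolan-2-yl member this group is a five-membered ring with two oxygen atoms, attached through the ring carbon between them. In the 2-pyridyl member it is a pyridine ring, attached through the ring carbon next to the nitrogen atom. Each product is a silyl enol ether, in which C8 bears the methyl group and O4, and C6 bears the hydrogen atom and the varied group. C6 is a stereocentre in each reactant and an alkene carbon in each product.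

Both kinds of energy are computed on one set of geometries, optimised at B3LYP-D3(BJ)/def2-SVP, with the harmonic frequencies from there; every barrier below is computed at B3LYP-D3(BJ)/def2-SVP in the gas phase; a gap is called only where it is larger than 1.0 kcal/mol; the two barriers have the same kind of zero: the reactant at its lowest located minimum; for the free energies every molecule counts as an ideal gas at 1 atm and 298.15 K. In electronic energy, the 1,3-dioxolan-2-yl member has a barrier of 31.5 kcal/mol and the 2-pyridyl member one of 27.0 kcal/mol; between the two lies a gap of 4.5 kcal/mol, the 2-pyridyl member being the lower. The barriers in free energy are 31.3 kcal/mol for the 1,3-dioxolan-2-yl member and 26.3 kcal/mol for the 2-pyridyl member; the gap is 5.0 kcal/mol, and the lower barrier is the 2-pyridyl member's. From electronic energy to free energy the 1,3-dioxolan-2-yl member's barrier moves by -0.2 kcal/mol and the 2-pyridyl member's by -0.7 kcal/mol; the 2-pyridyl member's barrier less the 1,3-dioxolan-2-yl member's makes a gap of -4.5 kcal/mol before the change and of -5.0 kcal/mol after, a move of 0.5 kcal/mol. For the 196 pairs counted in this class, which 185 reactions make up, a gap moves by 0.5 kcal/mol in the median where a barrier moves by 0.4 kcal/mol (sizes alone), and by 0.9 kcal/mol or less in eight pairs of ten; counted over the 127 pairs whose gap is called in electronic energy: the same order in free energy in 105, the other order in none, too close to call in 22; this pair is one of those counted. As for a further pair of this class, the estimate of the gap in free energy is the gap in electronic energy, to within 0.9 kcal/mol in eight cases of ten; a single barrier moves no further here than a gap: 0.4 kcal/mol in the median against 0.5 kcal/mol; none of these numbers says how accurate the harmonic treatment is. This pair's gap moves by 0.5 kcal/mol, within the allowance of 0.9 kcal/mol; and the order stands: the lower barrier is the 2-pyridyl member's in electronic energy and in free energy.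

How often such an estimate holds was counted on some computed cases of the class; for further cases it may hold less often.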